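What could a forecaster see, and what not? It could see the structures and the bonds that change; it could see no number of the calculation. The step as drawn is `COc1ccc([C:3]2=[CH:9][C@H:1](C)[S:8](=O)(=O)[CH2:4]2)cc1>>COc1ccc([C:3](/[CH:9]=[CH:1]\C)=[CH2:4])cc1.O=[S:8]=O`. As drawn, from left to right, this step is a cheletropic loss of sulfur dioxide from a 3-sulfolene to a diene. The ring has five atoms: C1, C9, C3, C4 and S8. C3 carries the methoxyphenyl group and is double-bonded to C9, C1 carries the methyl group, and C4 is a methylene end. S8 holds two oxygens and joins C1 to C4. Both C1-S8 and C4-S8 break, and S8 leaves with its two oxygens.

Do those two carbon-sulfur bonds stretch alike? The forecaster reasoned that they would differ. It reasoned that the methyl group on C1 would weaken C1-S8 and would help that carbon carry partial radical or anionic character, though the anionic part was mistaken: a methyl group stabilises a radical but tends to destabilise a carbanion. The forecaster expected C4-S8, at its unsubstituted methylene, to stretch less. C1-S8 should then stand clearly longer at the saddle point, and both bonds should lie beyond a normal single carbon-sulfur bond. How high should the climb be? The forecaster expected the methoxyphenyl group on C3 to conjugate with the emerging diene and to ease the climb a little. It expected the methyl group to add a cost as it rotated inward. Losing two sigma bonds should still demand a good deal of electronic energy. And where on the path should the saddle point stand? The forecaster judged that both bonds would be partway broken and the diene partway formed. It concluded that the saddle point would lie in the middle of the path.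

A sceptic first asks what kind of path there is to talk about. Along the path the bonds change in one stage, with a single imaginary frequency of 296i cm-1. Next comes the stretching, one bond at a time. The calculation takes the methyl side from a C1-S8 distance of 1.85 Å at the reactant end of the path to a C1-S8 distance of 2.53 Å at the transition state. The forecast of 2.45 Å for C1-S8 came out 0.08 Å too short, which counts as a hit. The methylene side runs from a C4-S8 distance of 1.83 Å at the reactant end of the path to a C4-S8 distance of 2.13 Å at the transition state. The forecast of 2.25 Å for C4-S8 came out 0.12 Å too long, which counts as a hit.

What does all this stretching cost? Before any energy can be read, the level is ωB97M-V/def2-TZVP//B3LYP-D3(BJ)/def2-SVP in the gas phase and the energies are given in electronic energy, unless something else is named; a barrier is counted from the reactant at its lowest located minimum. The balance of the whole step is a reaction energy in electronic energy between the separate, relaxed molecules of the two sides at ωB97M-V/def2-TZVP//B3LYP-D3(BJ)/def2-SVP in the gas phase that comes to 21.2 kcal/mol. The climb itself is what was asked about, and the calculation gives a barrier of 38.6 kcal/mol in electronic energy above the reactant at its lowest located minimum at ωB97M-V/def2-TZVP//B3LYP-D3(BJ)/def2-SVP in the gas phase. The blind forecast of 37.0 kcal/mol for the barrier in electronic energy above the reactant at its lowest located minimum at ωB97M-V/def2-TZVP//B3LYP-D3(BJ)/def2-SVP in the gas phase came out 1.6 kcal/mol too low, which counts as a hit.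

Lengths and energies still leave open how far the bonding has travelled. To answer that, the bond orders are of Wiberg's kind, in the IAO basis and the charges are IAO charges, at B3LYP-D3(BJ)/def2-SVP. The two bonds to sulfur stand at C1-S8 with a bond order of 0.24 at the transition state and C4-S8 with a bond order of 0.46. Measured along their own change, C1-S8 has covered 67% of the way to its product bond order, and C4-S8 has covered 42% of the way to its product bond order. What of the three carbon-carbon links in the chain? They show C1-C9 with a bond order of 1.43, C3-C4 with a bond order of 1.27 and C9-C3 with a bond order of 1.43. And does the sulfur itself register the change? It goes from a charge of 1.90 e on S8 at the reactant end of the path to a charge of 1.49 e on S8 at the transition state. How evenly do the changes run? The calculation reports a synchronicity of 0.77 at the transition state. One last figure is needed for the place of the saddle point: on average the two breaking bonds stand at 55% of their change in bond order at the transition state. As for that place on the path, the blind forecast that the transition state would be central holds: the saddle point is central.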